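`O=Cc1cc2[c:10]([C:2](=[O:9])[O-:5])[n:1][o:4][c:7]2cc1F`

Student: When this ring system gives up carbon dioxide, what breaks, in what sequence, and how high is the climb?

Tutor: Start with the bonds. C2-C10 and N1-O4 are the two that have to break in `O=Cc1cc2[c:10]([C:2](=[O:9])[O-:5])[n:1][o:4][c:7]2cc1F>>O=Cc1cc([C:10]#[N:1])[c:7]([O-:4])cc1F.[C:2](=[O:9])=[O:5]`, and the drawing shows no bond that forms. The step drawn here, read from left to right, is a Kemp decarboxylation, in which a 1,2-benzisoxazole-3-carboxylate loses carbon dioxide as the N-O bond breaks, drawn as one step.

Read the left side of the drawing now. The reactant has a five-membered ring fused to a benzene ring that bears a formyl group and a fluorine. C10, O4 and C7 share a ring with N1. C2 hangs on C10 and carries O9 and O5, and the negative charge stands on O5. On the right of the arrow, C10 and N1 are joined by a triple bond in the cyano group, O4 bears the negative charge and stays bound to C7, and C2 stands with O9 and O5 in carbon dioxide. The formyl group and the fluorine stand on both sides.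

What is open is how the two breaking bonds share the path and what the climb costs. For the energies to come, the level is B3LYP-D3(BJ)/ma-def2-SVP (with p functions on hydrogen) in a conductor-like polarizable continuum model of acetonitrile, the energies are given in electronic energy and a barrier is counted from the minimum at the reactant end of the path, unless something else is named; the geometries were optimised in that medium too. Bond orders are Wiberg bond orders in the IAO basis.

Take C2-C10 and N1-O4 along the path from the reactant end. Where does the transition state lie? The transition state comes at 50% of the stretch of the path in which the bonds change. The atoms to look at there are C2, C10, N1 and O4. 50% of the way along the stretch of the path in which the bonds change, the electronic energy at B3LYP-D3(BJ)/ma-def2-SVP (with p functions on hydrogen) in a conductor-like polarizable continuum model of acetonitrile lies 15.4 kcal/mol above the minimum at the reactant end of the path; C2-C10 measures 1.76 Å (bond order 0.55), N1-O4 measures 2.05 Å (0.39).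

For the climb itself, the calculation finds a barrier that comes to 15.4 kcal/mol above the minimum at the reactant end of the path, in electronic energy at B3LYP-D3(BJ)/ma-def2-SVP (with p functions on hydrogen) in a conductor-like polarizable continuum model of acetonitrile. The second figure for the same step is a barrier that comes to 23.4 kcal/mol above the minimum at the reactant end of the path, in electronic energy at ωB97M-V/def2-TZVP//B3LYP-D3(BJ)/ma-def2-SVP (with p functions on hydrogen) in a conductor-like polarizable continuum model of acetonitrile.

How far have the two breaking bonds come at that point? At the transition state the two breaking bonds stand, on average, at 51% of their change in bond order; under 40% counts as early and over 60% as late, so it is central; the per cent of the stretch measures something else, the place on the way. Which of C2-C10 and N1-O4 has moved further there? At the transition state, N1-O4 is further along than C2-C10.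

Do C2-C10 and N1-O4 change together along the stretch, or one after the other? Along the path N1-O4 changes before C2-C10. Bond by bond, N1-O4 reaches half of its change at 41% of the stretch of the path in which the bonds change, and C2-C10 reaches half of its change at 58% of that stretch. Along the path the bonds change in one stage.

Now go on along the path and look again at C2-C10 and N1-O4. 95% of the way along the stretch of the path in which the bonds change, the electronic energy at B3LYP-D3(BJ)/ma-def2-SVP (with p functions on hydrogen) in a conductor-like polarizable continuum model of acetonitrile lies 1.2 kcal/mol below the minimum at the reactant end of the path; C2-C10 measures 2.23 Å (bond order 0.09), N1-O4 measures 2.45 Å (0.04). The point at 95% of that stretch is not the path's end: its energy stands 31.2 kcal/mol above the minimum at the product end of the path. The step carries a -32.4 kcal/mol reaction energy between the minima at the two ends of the path, in electronic energy at B3LYP-D3(BJ)/ma-def2-SVP (with p functions on hydrogen) in a conductor-like polarizable continuum model of acetonitrile.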